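`O=C[C:9]([CH:2]=[CH2:5])=[CH2:7].Fc1ccc([CH:1]=[O:4])cc1`

Notes to self, starting from the drawing. C9 carries the formyl group and sits between C2 and C7, and C5 and C7 are the two methylene ends of the diene. C1 is the aldehyde carbon of the other molecule, bonded to O4 and to the para-fluorophenyl ring. The reaction as drawn: `O=C[C:9]([CH:2]=[CH2:5])=[CH2:7].Fc1ccc([CH:1]=[O:4])cc1>>O=C[C:9]1=[CH:2][CH2:5][C@@H:1](c2ccc(F)cc2)[O:4][CH2:7]1`.

As drawn, from left to right, this step is a hetero-Diels-Alder reaction of a diene with a heterodienophile.

Reading the two sides, C5-C1 forms and C7-O4 forms. C1-O4 drops to a single bond, C5-C2 and C9-C7 drop to single bonds, and C2-C9 rises to a double bond. The ring of the product has six atoms.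

What would the structures alone suggest? The forecaster judged the electronic match of the partners to be poor. It expected the diene with its aldehyde group to be electron-poor. The aromatic aldehyde should be neither a strong nucleophile nor a strongly activated electrophile, since the para-fluorine would withdraw only weakly. The forecaster reasoned that the strong carbon-oxygen double bond and a weak carbon-oxygen partial bond would both add to the barrier. Trading two pi bonds for two sigma bonds should leave the adduct clearly below the reactants in electronic energy. The forecaster thought the strong carbon-oxygen double bond would trim that gain against an all-carbon case.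

One convention for all that comes next: the level is ωB97M-V/def2-TZVP//B3LYP-D3(BJ)/def2-SVP in the gas phase, the energies are given in electronic energy and a barrier is counted from the separated molecules, unless something else is named. This step's numbers are for its exo transition state.

Now the climb itself. The calculation gives a 23.9 kcal/mol barrier at ωB97M-V/def2-TZVP//B3LYP-D3(BJ)/def2-SVP in the gas phase, in electronic energy, above the separated molecules. The blind forecast of 26.0 kcal/mol for the barrier in electronic energy above the separated molecules at ωB97M-V/def2-TZVP//B3LYP-D3(BJ)/def2-SVP in the gas phase proved 2.1 kcal/mol too high.

The complex of the partners offers a second starting point, and from there the same saddle point carries a 28.7 kcal/mol barrier at ωB97M-V/def2-TZVP//B3LYP-D3(BJ)/def2-SVP in the gas phase, in electronic energy, above the complex of the two partners. How far apart do the two zeros lie? Counted from the complex of the two partners the barrier in electronic energy at B3LYP-D3(BJ)/def2-SVP in the gas phase is 5.7 kcal/mol higher than counted from the separated molecules. One caution: in a basis of this size each partner borrows the other's basis functions once the two are close, which lowers the complex and the transition state by a few kcal/mol against the separated molecules (basis-set superposition).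

Next question: what happens when the structures stay put and the method changes? Level after level on the same structures (the saddle point and the minima on both sides, from B3LYP-D3(BJ)/def2-SVP), the barrier in electronic energy above the separated molecules in the gas phase reads 18.4 kcal/mol at B3LYP-D3(BJ)/def2-SVP, 21.6 kcal/mol at M06-2X/6-311+G(d,p), 17.9 kcal/mol at PBE0-D3(BJ)/def2-TZVP, 22.2 kcal/mol at ωB97X-D/def2-SVP and 23.9 kcal/mol at ωB97M-V/def2-TZVP. Each shift against the geometry's own level goes in these notes too. First, going from B3LYP-D3(BJ)/def2-SVP to M06-2X/6-311+G(d,p)//B3LYP-D3(BJ)/def2-SVP, in electronic energy in the gas phase, raises the barrier, counted from the separated molecules, by 3.2 kcal/mol. Next, going from B3LYP-D3(BJ)/def2-SVP to ωB97X-D/def2-SVP//B3LYP-D3(BJ)/def2-SVP, in electronic energy in the gas phase, raises the barrier, counted from the separated molecules, by 3.8 kcal/mol. Finally, going from B3LYP-D3(BJ)/def2-SVP to PBE0-D3(BJ)/def2-TZVP//B3LYP-D3(BJ)/def2-SVP, in electronic energy in the gas phase, moves the barrier, counted from the separated molecules, by 0.5 kcal/mol: the two values count as about the same.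

Where does the step lead? The two sides differ by a -27.3 kcal/mol reaction energy at ωB97M-V/def2-TZVP//B3LYP-D3(BJ)/def2-SVP in the gas phase, in electronic energy, between the separate, relaxed molecules of the two sides. The blind forecast of -20.0 kcal/mol for the reaction energy in electronic energy between the separate, relaxed molecules of the two sides at ωB97M-V/def2-TZVP//B3LYP-D3(BJ)/def2-SVP in the gas phase proved 7.3 kcal/mol too high. The path ends with a -19.1 kcal/mol reaction energy at ωB97M-V/def2-TZVP//B3LYP-D3(BJ)/def2-SVP in the gas phase, in electronic energy, between the minima at the two ends of the path. The same minima show a -16.6 kcal/mol reaction energy at B3LYP-D3(BJ)/def2-SVP in the gas phase, in electronic energy, between the minima at the two ends of the path.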